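`C[O:6][CH:4]1[NH:7][C:8]1(C)N`

The ring in which the bonds change has four atoms at the saddle point: C4, O6, C8 and N7, in the step `C[O:6][CH:4]1[NH:7][C:8]1(C)N>>[H]/[N:7]=[CH:4]\[C:8](C)(N)[O:6]C`. A class here gathers steps in which the same bonds change; in this step a carbon-oxygen bond forms, a carbon-nitrogen bond breaks, a carbon-oxygen bond breaks and a carbon-nitrogen single bond becomes a double bond; its fellow members are steps that start from one molecule, from two public data sets, recomputed here. In the steps of one class the same bonds change and the same ones share an atom; the members have at most 10 non-hydrogen atoms. The reactant is an aziridine, a three-membered ring of C4, N7 and C8 with all ring bonds drawn single. C4 bears one hydrogen and the methoxy group, attached through O6. N7 is the ring nitrogen and carries one hydrogen. C8 carries no hydrogen; its two groups beyond the ring are a methyl group and an amino group. The methoxy group and the amino group stand on neighbouring ring carbons, and both of those carbons are bonded to N7. Now the bonds. C8-O6 forms, a new bond from the methoxy oxygen to the carbon that holds the amino group. C8-N7 breaks, and the three-membered ring opens there. C4-O6 breaks, which takes the methoxy group off C4. C4-N7 rises to a double bond. What is new in the product is that double bond, in an open-chain imine: N7 now bears its hydrogen and the double bond, C4 bears its hydrogen and C8, and C8 holds the methyl, amino and methoxy groups on one carbon. In this class one molecule passes through the saddle point; its barriers here are measured from the minimum at the reactant end of the path, at B3LYP-D3(BJ)/def2-SVP, on that level's own geometries and harmonic frequencies, the gas ideal at 1 atm, 298.15 K. A free energy of activation holds more than the electronic barrier: the changes in zero-point energy and thermal enthalpy, and the entropy change times minus the temperature. In free energy the barrier of this step reads 35.9 kcal/mol, in electronic energy 39.6 kcal/mol: they differ by the correction, -3.7 kcal/mol. By itself the entropy term is -1.4 kcal/mol: on one molecule's way to the saddle point, translation and nearly all rotation stay as they were. 134 of this class's steps give a median correction of -2.9 kcal/mol; their middle four fifths span -4.4 kcal/mol to -1.5 kcal/mol; the step told here lies inside that range. Taking 2.9 kcal/mol off the electronic barrier of each of these steps gave the one in free energy to within 1.5 kcal/mol in at least four cases in five: the margin to keep. Checked on this step itself: 36.7 kcal/mol from the rule, 35.9 kcal/mol from the calculation, a distance of 0.8 kcal/mol, inside the margin.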